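Let us begin with what is on the board. In `C/[N:5]=[N+:1](/C)[O-:3]` a methyl group sits on N5 and another on N1, and O3 hangs from N1, with a formal negative charge on O3 and a formal positive charge on N1. In `[CH:4]#[C:6]OC` the methoxy group sits on C6, while C4 is the terminal carbon and carries only its hydrogen. We draw two new bonds, N5-C4 and O3-C6. N5-N1 drops to a single bond, C4-C6 drops to a double bond, and the product `COC1=CN(C)N(C)O1` is a five-membered ring.

Working blind, the forecaster reasoned that the methoxy group would feed electron density into the triple bond and make C4 the nucleophilic end. O3 should then pair with C6, and N5 should take C4. That match was expected to ease the barrier, but the forecaster thought this kind of dipole would be stabilized and not very reactive. For the reaction energy, the forecaster argued that two new sigma bonds would outweigh the lost pi bonding. It reasoned that the weak nitrogen-oxygen and nitrogen-nitrogen single bonds would give some of that back. The step was still expected to release energy.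

Now we turn to the calculation, and what follows is electronic energy at ωB97M-V/def2-TZVP on geometries from B3LYP-D3(BJ)/def2-SVP in the gas phase wherever nothing else is named, with each barrier counted from the separated molecules. For the climb to the saddle point we write down a 26.6 kcal/mol barrier in electronic energy above the separated molecules at ωB97M-V/def2-TZVP//B3LYP-D3(BJ)/def2-SVP in the gas phase. The blind forecast of 22.0 kcal/mol for the barrier in electronic energy above the separated molecules at ωB97M-V/def2-TZVP//B3LYP-D3(BJ)/def2-SVP in the gas phase lies 4.6 kcal/mol under the calculated value. Between the two ends of the step the calculation places a reaction energy of -42.0 kcal/mol in electronic energy between the separate, relaxed molecules of the two sides at ωB97M-V/def2-TZVP//B3LYP-D3(BJ)/def2-SVP in the gas phase. The blind forecast of -36.0 kcal/mol for the reaction energy in electronic energy between the separate, relaxed molecules of the two sides at ωB97M-V/def2-TZVP//B3LYP-D3(BJ)/def2-SVP in the gas phase lies 6.0 kcal/mol over the calculated value.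

Let us keep the same saddle point and change the kind of energy. With zero-point energy included we have a 27.6 kcal/mol barrier in electronic energy with zero-point energy above the separated molecules at ωB97M-V/def2-TZVP//B3LYP-D3(BJ)/def2-SVP in the gas phase. Enthalpy comes next, with a 26.9 kcal/mol barrier in enthalpy above the separated molecules at ωB97M-V/def2-TZVP//B3LYP-D3(BJ)/def2-SVP in the gas phase, and going from electronic energy to enthalpy at B3LYP-D3(BJ)/def2-SVP in the gas phase moves the barrier, counted from the separated molecules, by 0.3 kcal/mol, which counts as about the same. The free energy entry on the board is a 40.0 kcal/mol barrier in free energy (harmonic, 1 atm) above the separated molecules at ωB97M-V/def2-TZVP//B3LYP-D3(BJ)/def2-SVP in the gas phase, and going from electronic energy to free energy (harmonic, 1 atm) at B3LYP-D3(BJ)/def2-SVP in the gas phase raises the barrier, counted from the separated molecules, by 13.4 kcal/mol. Treating the low modes after Grimme, we arrive at a 40.5 kcal/mol barrier in free energy (low modes after Grimme, 1 atm) above the separated molecules at ωB97M-V/def2-TZVP//B3LYP-D3(BJ)/def2-SVP in the gas phase.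

The standard state of a free energy fixes the reference condition for each species, and for dissolved species that condition is a set molar concentration, whereas a gas is referred to a set pressure. On that footing we write a 38.1 kcal/mol barrier in free energy (harmonic, 1 M) above the separated molecules at ωB97M-V/def2-TZVP//B3LYP-D3(BJ)/def2-SVP in the gas phase, and going from electronic energy to free energy (harmonic, 1 M) at B3LYP-D3(BJ)/def2-SVP in the gas phase raises the barrier, counted from the separated molecules, by 11.5 kcal/mol. With the low modes after Grimme the entry becomes a 38.6 kcal/mol barrier in free energy (low modes after Grimme, 1 M) above the separated molecules at ωB97M-V/def2-TZVP//B3LYP-D3(BJ)/def2-SVP in the gas phase.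

Now we hold the geometries fixed and vary the level: the barrier in electronic energy above the separated molecules in the gas phase, always with the saddle point and the minima on both sides as optimised at B3LYP-D3(BJ)/def2-SVP, comes to 20.5 kcal/mol at B3LYP-D3(BJ)/def2-SVP, 20.0 kcal/mol at PBE0-D3(BJ)/def2-SVP, 28.0 kcal/mol at ωB97X-D/6-311+G(d,p) and 26.6 kcal/mol at ωB97M-V/def2-TZVP. Set against B3LYP-D3(BJ)/def2-SVP, PBE0-D3(BJ)/def2-SVP//B3LYP-D3(BJ)/def2-SVP moves the barrier, counted from the separated molecules, by 0.5 kcal/mol, which counts as about the same, both in electronic energy in the gas phase. Set against B3LYP-D3(BJ)/def2-SVP, ωB97X-D/6-311+G(d,p)//B3LYP-D3(BJ)/def2-SVP raises the barrier, counted from the separated molecules, by 7.5 kcal/mol, both in electronic energy in the gas phase.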